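The forecaster could see the drawn structures and the bonds that change. It could see no number of the calculation: no energy, no length and no bond order. The step, as drawn, is `Clc1ccc([N:4]=[N+:1]=[N-:3])cc1.C[C:2](C)=[CH:7]OC(F)(F)F>>C[C:2]1(C)[N:4](c2ccc(Cl)cc2)[N:1]=[N:3][C@H:7]1OC(F)(F)F`. As drawn, from left to right, this step is a 1,3-dipolar cycloaddition of an azide to an alkene. Partner A is `[N-:3]=[N+:1]=[N:4]c1ccc(Cl)cc1`, which bears N1, N3 and N4, and partner B is `C[C:2](C)=[CH:7]OC(F)(F)F`, which bears C2 and C7.

In partner A, the aryl ring carries a chlorine opposite the azide chain and bears N4 directly. N1 is the central nitrogen of that chain and N3 its terminal one. In partner B, C2 bears two methyl groups, while C7 bears a hydrogen and the trifluoromethoxy group, and C2-C7 is the double bond. Two bonds form: N4-C2 and N3-C7. C2-C7 and N1-N4 each drop to a single bond. The product `CC1(C)[C@H](OC(F)(F)F)N=NN1c1ccc(Cl)cc1` holds a five-membered ring of three nitrogen atoms and two carbon atoms, with the aryl ring on one nitrogen and the two methyl groups on one carbon.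

From these structures the first questions concern the two forming bonds. The forecaster reasoned that the trifluoromethyl group would drain the oxygen lone pairs, and that the oxygen on C7 would be only a weak donor. It assumed that N3 would carry the larger share of the dipole's accepting character. It expected N3-C7 to be the shorter forming bond at the transition state. The forecaster thought that the two methyl groups flanking C2 would hold N4-C2 longer at that point.

The barrier came next. The forecaster judged additions of aryl azides to simple alkenes to be intrinsically slow. It reasoned that the two methyl groups would raise the cost of approach. It expected weak frontier orbital assistance from the oxygen substituent. It reasoned that an electronic energy would leave out the lost translational and rotational freedom. From these points the forecaster inferred a single figure for the barrier.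

The look of the transition state was the last question. The forecaster pictured both new bonds as still long there, with a substantial fraction of the bonding change already done. The forecaster concluded that the transition state would be central.

The calculation takes up the same questions in turn. The path has a single stage, and its saddle point carries a single imaginary frequency of 388i cm-1. How long is the bond from N3 to C7 at this point? The optimised structure has N3-C7 measuring 2.07 Å at the transition state. The forecast of 2.10 Å for N3-C7 is 0.03 Å longer than the calculated value and counts as a hit. The other forming bond comes next, with N4-C2 measuring 2.24 Å. The forecast of 2.35 Å for N4-C2 is 0.11 Å longer than the calculated value and counts as a hit. The motion across the saddle point involves both bonds. N3-C7 makes up 66% of the stretching of the two forming bonds in the imaginary mode, and N4-C2 makes up 34% of the stretching of the two forming bonds in the imaginary mode. The finished ring has N3-C7 measuring 1.46 Å at the product end of the path and N4-C2 measuring 1.48 Å.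

Lengths alone leave open how far the bonding has gone. Charges are IAO charges and bond orders are Wiberg bond orders in the IAO basis, at B3LYP-D3(BJ)/def2-SVP. The saddle point has a bond order of 0.39 for N3-C7 at the transition state and a bond order of 0.27 for N4-C2. Within the frameworks that the two partners bring along, the same structure has a bond order of 1.46 for C2-C7 and a bond order of 2.08 for N3-N1. N3-C7 has covered 39% of the way to its product bond order, and N4-C2 has covered 29% of the way to its product bond order. The two forming bonds have made 34% of their change in bond order on average, and the structure has a synchronicity of 0.86 at the transition state. The blind forecast that the transition state would be central does not hold: the saddle point is early.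

Energies remain. By convention, unless something else is named, an energy here is an electronic energy at ωB97M-V/def2-TZVP on geometries from B3LYP-D3(BJ)/def2-SVP in the gas phase and a barrier is counted from the separated molecules. The step as a whole carries a -28.4 kcal/mol reaction energy at ωB97M-V/def2-TZVP//B3LYP-D3(BJ)/def2-SVP in the gas phase, in electronic energy, between the separate, relaxed molecules of the two sides. The climb to the saddle point can be split by partner. Partner A needs 22.8 kcal/mol of electronic energy to distort partner A into its transition-state shape at B3LYP-D3(BJ)/def2-SVP in the gas phase. Partner B needs 11.3 kcal/mol of electronic energy to distort partner B into its transition-state shape at B3LYP-D3(BJ)/def2-SVP in the gas phase. Against these two costs stands an electronic interaction energy of -18.0 kcal/mol between the two distorted partners at the transition state at B3LYP-D3(BJ)/def2-SVP in the gas phase. A first figure for the climb is a barrier of 16.0 kcal/mol at B3LYP-D3(BJ)/def2-SVP in the gas phase, in electronic energy, above the separated molecules. The second figure is a barrier of 21.8 kcal/mol at ωB97M-V/def2-TZVP//B3LYP-D3(BJ)/def2-SVP in the gas phase, in electronic energy, above the separated molecules. The blind forecast of 19.0 kcal/mol for the barrier in electronic energy above the separated molecules at ωB97M-V/def2-TZVP//B3LYP-D3(BJ)/def2-SVP in the gas phase lies 2.8 kcal/mol under the calculated value.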